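Notes to self on this ring. The reactant `CC[C:1]1=[C:8](C)[N:2](C)[C:3](=[O:5])[C:7]1=O` has a five-membered ring. C3 carries the carbonyl oxygen O5 and sits between N2, which bears a methyl group, and C7, which is a second carbonyl carbon. Across the ring, C8 bears a methyl group, C1 bears an ethyl group, and a double bond joins C1 to C8.

The step as drawn: `CC[C:1]1=[C:8](C)[N:2](C)[C:3](=[O:5])[C:7]1=O>>CC[C:1](/[C:8](C)=[N:2]/C)=[C:7]=O.[C-:3]#[O+:5]`. As drawn, from left to right, this step is a loss of carbon monoxide from a pyrrole-2,3-dione to an imidoylketene. So C3 goes: N2-C3 breaks, C3-C7 breaks, and C3 leaves with O5 as carbon monoxide. What stays behind opens into a chain: N2-C8 rises to a double bond, C7-C1 rises to a double bond, and C1-C8 drops to a single bond.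

From the structures one would expect both sigma bonds at C3 to stretch at once at the saddle point. The forecaster reasoned that the forming pi bonds would repay only part of that cost. It expected the triple bond growing in the departing carbon monoxide to give only partial help as well. The forecaster judged the ketene to be a high-energy product. It argued that the strong bond in carbon monoxide would stand against the loss of two sigma bonds and the ring. It expected relief as well from the repulsion of the two adjacent carbonyl dipoles. The forecaster concluded that the electronic energy would go uphill.

How high is the climb, then? Unless something else is named, an energy here is an electronic energy at ωB97M-V/def2-TZVP on geometries from B3LYP-D3(BJ)/def2-SVP in the gas phase, and a barrier is counted from the reactant at its lowest located minimum. The calculation finds a barrier in electronic energy above the reactant at its lowest located minimum at ωB97M-V/def2-TZVP//B3LYP-D3(BJ)/def2-SVP in the gas phase that comes to 48.7 kcal/mol. The blind forecast of 40.0 kcal/mol for the barrier in electronic energy above the reactant at its lowest located minimum at ωB97M-V/def2-TZVP//B3LYP-D3(BJ)/def2-SVP in the gas phase lies 8.7 kcal/mol under the calculated value. The path's own start serves as a second zero, with a barrier in electronic energy above the minimum at the reactant end of the path at ωB97M-V/def2-TZVP//B3LYP-D3(BJ)/def2-SVP in the gas phase that comes to 48.7 kcal/mol.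

Next, the level of theory. With the saddle point and the minima on both sides kept as optimised at B3LYP-D3(BJ)/def2-SVP, the barrier in electronic energy above the reactant at its lowest located minimum in the gas phase comes to 51.4 kcal/mol at B3LYP-D3(BJ)/def2-SVP, 50.4 kcal/mol at M06-2X/6-31G(d), 54.6 kcal/mol at PBE0-D3(BJ)/def2-TZVP, 57.7 kcal/mol at ωB97X-D/def2-SVP and 48.7 kcal/mol at ωB97M-V/def2-TZVP. Two shifts go in the notes. Set against B3LYP-D3(BJ)/def2-SVP, PBE0-D3(BJ)/def2-TZVP//B3LYP-D3(BJ)/def2-SVP raises the barrier, counted from the reactant at its lowest located minimum, by 3.2 kcal/mol, both in electronic energy in the gas phase. Set against B3LYP-D3(BJ)/def2-SVP, ωB97X-D/def2-SVP//B3LYP-D3(BJ)/def2-SVP raises the barrier, counted from the reactant at its lowest located minimum, by 6.3 kcal/mol, both in electronic energy in the gas phase.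

Continuum solvent comes last. Toluene first: going from the gas phase to a conductor-like polarizable continuum model of toluene at B3LYP-D3(BJ)/def2-SVP, in electronic energy, raises the barrier, counted from the reactant at its lowest located minimum, by 2.7 kcal/mol, and going from the gas phase to the SMD (solvation model based on density) continuum model of toluene at B3LYP-D3(BJ)/def2-SVP, in electronic energy, raises the barrier, counted from the reactant at its lowest located minimum, by 4.3 kcal/mol. Then acetonitrile: going from the gas phase to a conductor-like polarizable continuum model of acetonitrile at B3LYP-D3(BJ)/def2-SVP, in electronic energy, raises the barrier, counted from the reactant at its lowest located minimum, by 5.1 kcal/mol, and going from the gas phase to the SMD (solvation model based on density) continuum model of acetonitrile at B3LYP-D3(BJ)/def2-SVP, in electronic energy, raises the barrier, counted from the reactant at its lowest located minimum, by 6.5 kcal/mol.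

Now where the step leads. The path closes on a reaction energy of 33.9 kcal/mol in electronic energy between the minima at the two ends of the path at ωB97M-V/def2-TZVP//B3LYP-D3(BJ)/def2-SVP in the gas phase. Those two ends also carry a reaction energy of 42.8 kcal/mol in electronic energy between the minima at the two ends of the path at B3LYP-D3(BJ)/def2-SVP in the gas phase. The other count gives a reaction energy of 33.2 kcal/mol in electronic energy between the separate, relaxed molecules of the two sides at ωB97M-V/def2-TZVP//B3LYP-D3(BJ)/def2-SVP in the gas phase. The blind forecast of 10.0 kcal/mol for the reaction energy in electronic energy between the separate, relaxed molecules of the two sides at ωB97M-V/def2-TZVP//B3LYP-D3(BJ)/def2-SVP in the gas phase lies 23.2 kcal/mol under the calculated value.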